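Let's start with the bonds that have to be made and broken in `c1coc([C@H:10]2[C@H:8]3[CH:11]=[CH:1][C@H:6]([CH:5]=[CH:4]3)[CH2:2]2)n1>>[cH:1]1[cH:11][cH:8][cH:4][cH:5][cH:6]1.c1coc([CH:10]=[CH2:2])n1`. Which bonds are lost? C8-C10 and C6-C2 break, and that is the whole list of breaking bonds. Which new connections appear? None: no two atoms that were apart in the reactant become bonded. The remaining changes happen along bonds that are already there. C2-C10 rises to a double bond, which gives the vinyl group on the oxazole ring. C8-C11, C8-C4, C1-C6 and C6-C5 gain double-bond character, and C11-C1 and C5-C4, double as drawn in the reactant, become aromatic bonds of the six-membered ring. As drawn, from left to right, this step is a retro-Diels-Alder loss of an alkene from a bicyclooctadiene to an arene.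

The saddle point and the minima on both sides were optimised at B3LYP-D3(BJ)/def2-SVP in gas phase, and every other level you meet here is a single point on those geometries. So you have two questions. How high is the barrier at each level? And how far does that number differ from one level to the next? For this text, energies are given in electronic energy at B3LYP-D3(BJ)/def2-SVP in the gas phase, unless something else is named, and a barrier is counted from the reactant at its lowest located minimum. The step itself has a barrier in electronic energy above the reactant at its lowest located minimum at B3LYP-D3(BJ)/def2-SVP in the gas phase that comes to 23.2 kcal/mol.

Now take one level after another. Two single points stay with the functional of the geometry, one with the dispersion term switched off, one with the basis set exchanged. The first of them carries a barrier in electronic energy above the reactant at its lowest located minimum at B3LYP/def2-SVP//B3LYP-D3(BJ)/def2-SVP in the gas phase that comes to 24.3 kcal/mol. The second carries a barrier in electronic energy above the reactant at its lowest located minimum at B3LYP-D3(BJ)/6-31G(d)//B3LYP-D3(BJ)/def2-SVP in the gas phase that comes to 22.8 kcal/mol. Next come two other functionals, which share one basis set. Here you meet a barrier in electronic energy above the reactant at its lowest located minimum at M06-2X/def2-TZVP//B3LYP-D3(BJ)/def2-SVP in the gas phase that comes to 28.1 kcal/mol. Beside it stands a barrier in electronic energy above the reactant at its lowest located minimum at ωB97M-V/def2-TZVP//B3LYP-D3(BJ)/def2-SVP in the gas phase that comes to 31.7 kcal/mol. The final level goes back to the basis set of the geometry, and there you find a barrier in electronic energy above the reactant at its lowest located minimum at ωB97X-D/def2-SVP//B3LYP-D3(BJ)/def2-SVP in the gas phase that comes to 32.9 kcal/mol.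

What about the two ends of the reaction, the reactant against the two separate products? Take the levels in the same order. The geometry's own level has a reaction energy of -8.1 kcal/mol in electronic energy between the separate, relaxed molecules of the two sides at B3LYP-D3(BJ)/def2-SVP in the gas phase. The first single point carries a reaction energy of -17.2 kcal/mol in electronic energy between the separate, relaxed molecules of the two sides at B3LYP/def2-SVP//B3LYP-D3(BJ)/def2-SVP in the gas phase. The second carries a reaction energy of -8.4 kcal/mol in electronic energy between the separate, relaxed molecules of the two sides at B3LYP-D3(BJ)/6-31G(d)//B3LYP-D3(BJ)/def2-SVP in the gas phase. The pair of other functionals opens with a reaction energy of -6.1 kcal/mol in electronic energy between the separate, relaxed molecules of the two sides at M06-2X/def2-TZVP//B3LYP-D3(BJ)/def2-SVP in the gas phase. Its partner has a reaction energy of -2.1 kcal/mol in electronic energy between the separate, relaxed molecules of the two sides at ωB97M-V/def2-TZVP//B3LYP-D3(BJ)/def2-SVP in the gas phase. The final level carries a reaction energy of 0.1 kcal/mol in electronic energy between the separate, relaxed molecules of the two sides at ωB97X-D/def2-SVP//B3LYP-D3(BJ)/def2-SVP in the gas phase.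

Back to the barrier, then: how large is each shift from the geometry's own level? Here they are, level by level. Set against B3LYP-D3(BJ)/def2-SVP, B3LYP/def2-SVP//B3LYP-D3(BJ)/def2-SVP raises the barrier, counted from the reactant at its lowest located minimum, by 1.1 kcal/mol, both in electronic energy in the gas phase. Set against B3LYP-D3(BJ)/def2-SVP, B3LYP-D3(BJ)/6-31G(d)//B3LYP-D3(BJ)/def2-SVP moves the barrier, counted from the reactant at its lowest located minimum, by 0.4 kcal/mol, which counts as about the same, both in electronic energy in the gas phase. Turn to the pair with the shared basis set. Set against B3LYP-D3(BJ)/def2-SVP, M06-2X/def2-TZVP//B3LYP-D3(BJ)/def2-SVP raises the barrier, counted from the reactant at its lowest located minimum, by 4.9 kcal/mol, both in electronic energy in the gas phase. Set against B3LYP-D3(BJ)/def2-SVP, ωB97M-V/def2-TZVP//B3LYP-D3(BJ)/def2-SVP raises the barrier, counted from the reactant at its lowest located minimum, by 8.5 kcal/mol, both in electronic energy in the gas phase. That leaves one level for you. Set against B3LYP-D3(BJ)/def2-SVP, ωB97X-D/def2-SVP//B3LYP-D3(BJ)/def2-SVP raises the barrier, counted from the reactant at its lowest located minimum, by 9.7 kcal/mol, both in electronic energy in the gas phase.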